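`N[CH:3]=[CH2:7].NO[CH:6]=O`

On seeing the two structures, the forecaster thought of a four-membered arrangement in which a formyl hydrogen and its carbon add across a double bond. It reasoned that such an arrangement should be costly whatever else helps. The forecaster argued that the amino group on C3 should make C7 the attacking end of the alkene. It thought that C6 should be the end that receives the attack. From this the forecaster concluded that the barrier would be eased by the polarisation, yet it expected the unassisted cleavage of a strong bond to hydrogen to keep the cost high. For the geometry, the forecaster pictured a carbon-carbon contact that would be only partly made. It expected the bond from C6 to H6 to be stretched and still present. The forecaster assumed that the overall release of energy should keep the saddle point from lying toward the products, and it judged that the height of the barrier should keep it from lying toward the reactants. Its guess was therefore a central transition state.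

What has to be known before any of this can be tested? To begin with, who is who: partner A is `NO[CH:6]=O`, which bears H6 and C6, and partner B is `[CH2:7]=[CH:3]N`, which bears C3 and C7. The drawn reaction is `N[CH:3]=[CH2:7].NO[CH:6]=O>>NO[C:6](=O)[CH2:7][CH2:3]N`. Reading it off, C7-C6 forms and C3-H6 forms, while C6-H6 breaks. The reacting atoms C6, H6, C3 and C7 make a ring of four atoms at the transition state.

How close have the two carbons come at the saddle point? The optimised structure has C7-C6 measuring 1.54 Å at the transition state, to be set beside C7-C6 measuring 1.51 Å at the product end of the path. On this distance, the blind forecast of 2.10 Å for C7-C6 at the transition state was 0.56 Å too long.

How far has the hydrogen moved away from its carbon? That bond starts with C6-H6 measuring 1.11 Å at the reactant end of the path, and the saddle point shows C6-H6 measuring 1.28 Å at the transition state. The forecast of 1.35 Å for C6-H6 was 0.07 Å too long, which counts as a hit. The other side of the hydrogen's journey is also worth a look: the calculation finds C3-H6 measuring 1.89 Å.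

Lengths alone do not say how much bonding there is, and a second measure is needed. A word on that measure: the bond orders are of Wiberg's kind, in the IAO basis and the charges are IAO charges, at B3LYP-D3(BJ)/def2-SVP. By it, C7-C6 has covered 92% of the way to its product bond order at the transition state. For the bond that is given up, C6-H6 has covered 27% of the way to its product bond order, and for the new bond to hydrogen, C3-H6 has covered 19% of the way to its product bond order. What does the whole set amount to? Here on average the three forming and breaking bonds stand at 46% of their change in bond order. Regarding the place of the saddle point on the path, the blind forecast that the transition state would be central holds: the transition state is central.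

Does charge pass between the two molecules on the way up? In the computed structure partner B has given up 0.52 e of charge at the transition state. The frontier orbitals can be asked the same question, and the gap from the HOMO of partner A to the LUMO of partner B at B3LYP-D3(BJ)/def2-SVP, 8.5 eV, is larger than the gap from the HOMO of partner B to the LUMO of partner A at B3LYP-D3(BJ)/def2-SVP, 5.3 eV.

Only now does the height come into question, and a convention has to be fixed: unless something else is named, an energy here is an electronic energy at ωB97M-V/def2-TZVP on geometries from B3LYP-D3(BJ)/def2-SVP in the gas phase, and a barrier is counted from the separated molecules. What does it cost to bend each molecule into the form it has at the saddle point, and what is returned when they meet? The decomposition says that the 57.4 kcal/mol of electronic energy to distort partner A, the 23.3 kcal/mol of electronic energy to distort partner B and the electronic interaction energy of -36.8 kcal/mol between them add up to the barrier of 43.9 kcal/mol in electronic energy above the separated molecules at B3LYP-D3(BJ)/def2-SVP in the gas phase. Does another functional on the same geometry change the answer? One of them returns a barrier of 49.3 kcal/mol in electronic energy above the separated molecules at M06-2X/def2-TZVP//B3LYP-D3(BJ)/def2-SVP in the gas phase. The value that the comparison needs is a barrier of 48.1 kcal/mol in electronic energy above the separated molecules at ωB97M-V/def2-TZVP//B3LYP-D3(BJ)/def2-SVP in the gas phase. Against that number, the blind forecast of 40.0 kcal/mol for the barrier in electronic energy above the separated molecules at ωB97M-V/def2-TZVP//B3LYP-D3(BJ)/def2-SVP in the gas phase was 8.1 kcal/mol too low.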